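Which bonds have to be made and broken to turn carbamic acid and this allene into the product, and how high is the barrier on the way there?

Good question; let us take it slowly and start from the reaction as drawn: `N[C:9](=O)[OH:1].C=[C:5]=[CH:3]C>>C=[C:5]([C:9](N)=O)[CH:3](C)[OH:1]`.

A carbon-carbon bond forms, a carbon-oxygen bond forms, a carbon-oxygen bond breaks and a carbon-carbon double bond becomes a single bond: this pattern the step shares with the other members of its class, steps that start from two molecules, all from a public data set, all recomputed at one level. The sorting looks at the changing bonds and at which of them share an atom, at nothing beyond in the molecules; the members hold up to 10 non-hydrogen atoms.

In this step C5-C9 forms and C3-O1 forms, C9-O1 breaks, and C3-C5 drops to a single bond. In the acid, C9 carries an amino group, a carbonyl oxygen and the hydroxyl oxygen O1, which bears one hydrogen. In the allene, C5 is the central carbon, joined by one double bond to a methylene end and by another to C3, and C3 carries one hydrogen and a methyl group. C5 carries no hydrogen, and neither does C9. The methylene end carries no label, and it stands outside the four reacting atoms. At the saddle point C3, C5, C9 and O1 form a ring of four atoms. The product is new in two places: C5 now bears C9 as an amide carbon, and C3 now bears O1 as an alcohol oxygen.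

B3LYP-D3(BJ)/def2-SVP for energies, geometries and harmonic frequencies alike, ideal gases at 298.15 K and 1 atm each; in this class two molecules meet at the saddle point, and barriers count from the separated molecules. A free energy of activation holds more than the electronic barrier: the changes in zero-point energy and thermal enthalpy, and the entropy change times minus the temperature. This step's barrier is 57.0 kcal/mol in electronic energy and 70.5 kcal/mol in free energy: a correction of +13.5 kcal/mol. At the saddle point the two partners travel and tumble as one body; the free motion that is lost shows in the entropy term, +14.2 kcal/mol by itself. Counted over 170 of the class's steps, the correction has a median of +12.6 kcal/mol; the middle four fifths reach from +9.8 kcal/mol to +14.2 kcal/mol; the step told here lies inside that range. To estimate a further step of this class, add 12.6 kcal/mol to its electronic barrier and expect to be within 2.8 kcal/mol, as for at least four in five counted steps. The rule's answer for this step is 69.6 kcal/mol, the calculated barrier 70.5 kcal/mol; they part by 0.9 kcal/mol: inside the margin.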